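`O=C1C[CH2:4][CH2:9][NH:8]1`

You have on the board a ring amide with its carbonyl group right beside N8: `O=C1C[CH2:4][CH2:9][NH:8]1>>O=C(C[CH3:4])[NH+:8]=[CH-:9]`. Sorted by what happens to the bonds, this step stands with steps that start from one molecule, from two public data sets, recomputed alike, in which likewise a carbon-hydrogen bond forms, a carbon-carbon bond breaks, a carbon-hydrogen bond breaks and a carbon-nitrogen single bond becomes a double bond. The class takes in which changing bonds share an atom and leaves out all else in a structure; in size the members go up to 10 non-hydrogen atoms. What is the starting molecule? It is a pyrrolidinone, a lactam whose ring has five atoms: the carbonyl carbon, an unlabelled methylene carbon, C4, C9 and N8. What sits at the reacting atoms? N8 bears a hydrogen and the carbonyl carbon. C9 is a methylene carbon between N8 and C4, and H9 is one of its two hydrogens. C4 is a methylene carbon as well, bonded to the unlabelled methylene carbon that stands next to the carbonyl group. Which bonds change? C9-H9 breaks and C4-H9 forms. C4-C9 breaks in the same step, and that opens the ring. C9-N8 rises to a double bond. What is new in the product? You now have an open chain: C4 is the methyl carbon at the end of a propanoyl group on N8, N8 bears a formal positive charge, and C9, with one hydrogen, bears a formal negative charge. Electronic energies in the gas phase, barriers from the minimum at the reactant end of the path; both levels on geometries from B3LYP-D3(BJ)/def2-SVP. At B3LYP-D3(BJ)/def2-SVP this step's barrier is 88.3 kcal/mol, at ωB97M-V/def2-TZVP 90.0 kcal/mol: a move by +1.7 kcal/mol. Of its class 94 steps are computed alike: for them that move has a median of +5.3 kcal/mol, and eight of ten lie between +0.8 kcal/mol and +9.3 kcal/mol: this step lies inside that span. In eight of ten or more of these steps the class's median, added to the barrier at B3LYP-D3(BJ)/def2-SVP, gave the barrier at ωB97M-V/def2-TZVP to within 4.5 kcal/mol: on a next step of the class computed alike allow for that much. For this step the sum of 88.3 kcal/mol and the median is 93.6 kcal/mol; the barrier at ωB97M-V/def2-TZVP is 90.0 kcal/mol, 3.6 kcal/mol away, within the allowance; without the median the distance is 1.7 kcal/mol; on this step the median added makes the miss larger, not smaller. This step is itself among the 94 steps counted.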